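As drawn, the reactant `FC(F)S[C:5]([O:3][CH2:7][CH:9]=[CH2:6])=[S:8]` has three neighbours on C5: S8 by a double bond, O3 by a single bond, and a sulfur atom that bears a difluoromethyl group. On O3 sits an allyl chain: C7 carries two hydrogens and is bonded to O3, C9 carries one hydrogen, and C6 is the terminal methylene, bonded to C9 by a double bond. The product is `FC(F)S[C:5](=[O:3])[S:8][CH2:6][CH:9]=[CH2:7]`. The step drawn here, read from left to right, is a [3,3] rearrangement of an O-allylic thiono compound to the S-allylic thiolo compound, drawn as one step. S8-C6 forms, linking the thiocarbonyl sulfur to the terminal methylene of the chain, and O3-C7 breaks. At C5, C5-O3 rises to a double bond and S8-C5 drops to a single bond, giving a carbonyl group flanked by two sulfur atoms. Within the three-carbon chain, C7-C9 rises to a double bond and C9-C6 drops to a single bond. In the product, C6 is the methylene carbon on S8 and C7 is the terminal methylene. A solvent model enters by single points alone, on the geometries optimised in the gas phase; a barrier is counted from the reactant at its lowest located minimum; all barriers rest on electronic energies from B3LYP-D3(BJ)/def2-SVP. For this step a barrier of 22.3 kcal/mol in the gas phase stands beside one of 21.2 kcal/mol in a conductor-like polarizable continuum model of toluene, a shift of -1.1 kcal/mol with the change of medium. Taking the 367 counted steps of the class together, this change of medium moves the barrier by -0.9 kcal/mol in the median; -1.3 kcal/mol to -0.3 kcal/mol covers eight of ten steps; this step, itself counted, lies within that span. Where a further step of this class comes in, take 0.9 kcal/mol off its barrier in the gas phase to estimate the one in the conductor-like model of toluene, the margin being 0.6 kcal/mol, the span's greatest distance from the median; the margin takes up the spread of the shift: how near a continuum model comes to a real solvent is another matter; more than half of the median shift is margin here (0.6 kcal/mol of 0.9 kcal/mol): the direction carries to a further step, the size much less so. With this step's own numbers the rule reads 22.3 kcal/mol less 0.9 kcal/mol, or 21.4 kcal/mol, while the conductor-like model of toluene gives 21.2 kcal/mol, and that leaves 0.2 kcal/mol, inside the margin; without the 0.9 kcal/mol of the rule the gap is 1.1 kcal/mol.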